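The forecaster saw only structures, the bonds that change, the level and the medium, and no number of the calculation. The reaction as drawn is `C[S:5]CC1CCCC1.[CH3:3][Br:7]>>C[S@@+:5](CC1CCCC1)[CH3:3].[Br-:7]`. The step drawn here, read from left to right, is a bimolecular alkylation of a sulfide by an alkyl halide to a sulfonium salt. Partner A is `C[S:5]CC1CCCC1`, which bears S5, and partner B is `[CH3:3][Br:7]`, which bears C3 and Br7.

The ring of partner A has five carbon atoms, all saturated. One methylene carbon links that ring to the sulfur, and a methyl group completes the sulfide. In partner B, C3 bears three hydrogens and Br7. S5-C3 forms and C3-Br7 breaks. In the product the sulfur holds three carbon substituents and a formal positive charge, and the bromine stands alone as an anion.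

The forecaster pictured S5 attacking C3 from the side opposite Br7. It reasoned that a ring one carbon removed from the sulfur would do little at the reacting centre. The forecaster thought of sulfur as a soft, polarisable atom that should attack a soft methyl carbon readily. It reasoned that an unbranched methyl carbon would allow an open approach from the back and would flatten easily. The forecaster reasoned that the polar medium would stabilise the charges as they separate, and it concluded that this would make the step accessible. The forecaster assumed a barrier of the height it judged typical for sulfides attacking this halide in a polar aprotic medium. The forecaster expected the step to release energy once the ions were solvated. It guessed a length for each of the two partial bonds. The breaking bond was expected to be stretched clearly past its reactant length, and the forming bond was expected to be still long. With the two partial bonds stretched rather symmetrically, the transition state should be central.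

The computed geometry comes first. The saddle point carries a single imaginary frequency of 440i cm-1 and has an angle S5-C3-Br7 of 178° at the transition state. The forming bond ends with an S5-C3 distance of 1.81 Å at the product end of the path, and the saddle point has an S5-C3 distance of 2.46 Å at the transition state. The forecast of 2.35 Å for S5-C3 came out 0.11 Å too short, which counts as a hit. The breaking bond starts from a C3-Br7 distance of 1.97 Å at the reactant end of the path, and the saddle point has a C3-Br7 distance of 2.44 Å at the transition state. The forecast of 2.45 Å for C3-Br7 came out 0.01 Å too long, which counts as a hit. The motion across the saddle involves both bonds: S5-C3 makes up 54% of the stretching of the two forming and breaking bonds in the imaginary mode, and C3-Br7 makes up 46% of the stretching of the two forming and breaking bonds in the imaginary mode.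

Bonding at the saddle point comes next, and by bond order is meant the Wiberg bond order in the IAO basis, by charge the IAO charge, at B3LYP-D3(BJ)/ma-def2-SVP (with p functions on hydrogen). The optimised structure has a bond order of 0.40 for S5-C3 at the transition state and a bond order of 0.52 for C3-Br7. S5-C3 has made 40% of its change in bond order, and C3-Br7 has made 49% of its change in bond order. On average the two forming and breaking bonds stand at 44% of their change in bond order. On the position of the transition state, the blind forecast that the transition state would be central holds: the transition state is central. Along the path the bonds change in one stage.

What happens to the electrons on the way to the saddle point? The atomic charges run from 0.02 e on S5 at the reactant end of the path to 0.27 e on S5 at the transition state, and from -0.12 e on Br7 at the reactant end of the path to -0.59 e on Br7 at the transition state. Partner A has given up 0.33 e of charge at the transition state, and partner B has taken up 0.33 e of charge at the transition state. Among the frontier orbitals, the gap from the HOMO of partner B to the LUMO of partner A at B3LYP-D3(BJ)/ma-def2-SVP (with p functions on hydrogen), 8.1 eV, is larger than the gap from the HOMO of partner A to the LUMO of partner B at B3LYP-D3(BJ)/ma-def2-SVP (with p functions on hydrogen), 5.6 eV.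

The energies remain. For these, what follows is electronic energy at ωB97M-V/def2-TZVP on geometries from B3LYP-D3(BJ)/ma-def2-SVP (with p functions on hydrogen) in a conductor-like polarizable continuum model of acetonitrile wherever nothing else is named, with each barrier counted from the separated molecules; the geometries were optimised in that medium too. The 0.7 kcal/mol of electronic energy to distort partner A, the 20.0 kcal/mol of electronic energy to distort partner B and the electronic interaction energy of -11.1 kcal/mol between them add up to the barrier of 9.6 kcal/mol in electronic energy above the separated molecules at B3LYP-D3(BJ)/ma-def2-SVP (with p functions on hydrogen) in a conductor-like polarizable continuum model of acetonitrile. The step as a whole has a reaction energy in electronic energy between the separate, relaxed molecules of the two sides at ωB97M-V/def2-TZVP//B3LYP-D3(BJ)/ma-def2-SVP (with p functions on hydrogen) in a conductor-like polarizable continuum model of acetonitrile that comes to -10.0 kcal/mol. The climb to the saddle point comes to a barrier of 15.8 kcal/mol in electronic energy above the separated molecules at ωB97M-V/def2-TZVP//B3LYP-D3(BJ)/ma-def2-SVP (with p functions on hydrogen) in a conductor-like polarizable continuum model of acetonitrile. The blind forecast of 23.0 kcal/mol for the barrier in electronic energy above the separated molecules at ωB97M-V/def2-TZVP//B3LYP-D3(BJ)/ma-def2-SVP (with p functions on hydrogen) in a conductor-like polarizable continuum model of acetonitrile came out 7.2 kcal/mol too high.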